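`N[C:1](=[N:9][C:2](=[O:5])[C:6](=O)O)[NH2:7]`

Which bonds have to be made and broken at C1, C2 and C6 in `N[C:1](=[N:9][C:2](=[O:5])[C:6](=O)O)[NH2:7]>>N[C:1]([N:9]=[C:2]=[O:5])([C:6](=O)O)[NH2:7]`? The steps of one class all share one pattern of changing bonds between the same elements; in this step a carbon-carbon bond forms, a carbon-carbon bond breaks, a carbon-nitrogen single bond becomes a double bond and a carbon-nitrogen double bond becomes a single bond; the members are steps that start from one molecule, taken from two public data sets and computed anew. Of a structure only the changing bonds, and which of them have an atom in common, decide on membership; 10 non-hydrogen atoms is the largest member's size.

What is the starting molecule? It is an open chain in which N9 links two carbons. C1, on one side, carries two amino groups, one of them the group of N7, and a double bond to N9. C2, on the other side, is a carbonyl carbon with O5 as its oxygen, and its remaining single bond goes to C6, the carbon of a carboxylic acid group.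

What happens to that acid group? C6-C2 breaks and C6-C1 forms: the group passes from C2 to C1.

What becomes of the link through N9? C1-N9 drops to a single bond, and C2-N9 rises to a double bond.

What is the product? It holds an isocyanate group, with C2 double-bonded to both N9 and O5. C1 now bears four single bonds: to its two amino groups, to N9 and to C6.

What ring belongs to the step? At the saddle point four of the six labelled atoms form a ring, C1, N9, C2 and C6, and O5 and N7 lie outside it.

B3LYP-D3(BJ)/def2-SVP, gas phase, for energies, geometries and harmonic frequencies alike; in this class one molecule passes through the saddle point, and both barriers count from the minimum at the reactant end of the path. No vibration is ever at rest; what all of them keep at absolute zero is the zero-point energy, and its change enters the barrier. This step's barrier is 62.9 kcal/mol in electronic energy and 61.2 kcal/mol with zero-point energy: a correction of -1.7 kcal/mol. The class is counted over 139 steps: their median correction is -2.6 kcal/mol, and four in five of them fall between -3.7 kcal/mol and -1.7 kcal/mol; the step told here lies at the upper end of that range. To estimate a further step of this class, take 2.6 kcal/mol off its electronic barrier and expect to be within 1.1 kcal/mol, as for at least four in five counted steps. The rule's answer for this step is 60.3 kcal/mol, the calculated barrier 61.2 kcal/mol; they part by 0.9 kcal/mol: inside the margin.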